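The bonds at issue in `COC(=O)[C:1](C#N)=[N+:7]=[N-:6].CS[CH:8]=[CH2:2]>>COC(=O)[C@@:1]1(C#N)[N:7]=[N:6][C@@H:8](SC)[CH2:2]1` can be read from the labels. C1-C2 forms and N6-C8 forms, in the same step, and these are the two new bonds of this case. No bond breaks as drawn: C1-N7 drops to a single bond and C2-C8 drops to a single bond, while N7-N6 is drawn as a double bond on both sides of the arrow.

The partners can now be taken in turn. In the diazo compound `COC(=O)[C:1](C#N)=[N+:7]=[N-:6]`, C1 carries the methyl ester group and the cyano group and is joined by a double bond to N7, which bears a formal positive charge; the terminal atom N6 bears a formal negative charge. In the vinyl sulfide `[CH2:2]=[CH:8]SC`, C8 carries a hydrogen and the methylsulfanyl group, whereas C2 is the methylene end of the double bond.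

The product gives the orientation of the addition: the methylene end C2 is joined to C1, and the sulfur-bearing carbon C8 is joined to the terminal nitrogen N6. Read round the drawn product `COC(=O)[C@:1]1(C#N)[CH2:2][C@H:8](SC)[N:6]=[N:7]1`, C1 is bonded to N7, N7 to N6, N6 to C8, C8 to C2, and C2 to C1 again. No atom of the product bears a formal charge. C1 now has four neighbours, namely the ester carbon, the cyano carbon, N7 and C2; C8 has four as well, namely sulfur, hydrogen, N6 and C2, and both are drawn as stereocentres. The ester, cyano and methylsulfanyl groups carry no labelled atom, and each stays on the carbon where it began. The drawings fix which atoms end up joined; they fix no energy.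

The one saddle point of this step has the reacting atoms in a ring of five atoms, with the ester carbonyl group s-cis to the reacting C1-N7 double bond. How high is the pass to that saddle point?

Energies are electronic, at B3LYP-D3(BJ)/def2-SVP; the barrier is counted from the complex of the two partners; each number in a solvent rests on single points at the gas-phase geometries and is set against the gas phase; 0.5 kcal/mol or less counts as about the same.

For this step the calculation gives a barrier of 24.7 kcal/mol in the gas phase.

Acetonitrile lowers the barrier by 0.6 kcal/mol in the conductor-like model and lowers it by 1.2 kcal/mol in SMD.

Toluene lowers the barrier by 0.3 kcal/mol in the conductor-like model and lowers it by 0.3 kcal/mol in SMD: both count as about the same as in the gas phase.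

Acetonitrile and toluene leave the barrier about where the other does, 0.3 kcal/mol apart, both in the conductor-like model.

The charges are IAO charges.

The labelled atoms are the diazo carbon C1, its two nitrogens N7 and N6, and the vinyl carbons C2 and C8, where C1-C2 and N6-C8 form and C1-N7 and C2-C8 drop to a single bond.

The labelled atoms bear 0.32 e less charge, whatever its sign, at the transition state than at the reactant end of the path.

In every 100 steps computed alike whose labelled atoms bear over 0.10 e less charge, signs aside, at the transition state, acetonitrile in the conductor-like model lowers the barrier in 31, raises it in 34 and leaves it about the same in 35: this step belongs to the 31 with the lower barrier; in SMD acetonitrile lowers this step's barrier.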